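Start with the bonds, and look at them in the step as drawn: `N#Cc1cccc(-c2cc[n:8][c:1]([N:6]=[N+:7]=[N-:4])c2)c1>>N#Cc1cccc(-c2cc[n:8]3[c:1](c2)[n:6][n:7][n:4]3)c1`. One bond has to be made, N8-N4, and that new bond closes a ring. No bond has to break outright. C1-N6 gains double-bond character, and N7-N4 goes down in bond order. What do you end up with? The product as drawn carries a five-membered ring of four nitrogens and one carbon, fused to the original six-membered ring. As drawn, from left to right, this step is an azide-tetrazole ring closure.

Where does the geometry come from? The saddle point and the minima on both sides were optimised at B3LYP-D3(BJ)/def2-SVP, and every other level you meet today is a single point on those geometries. That leaves two open questions. How high is the barrier at each level? And how far does the number differ from one level to the next?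

Begin at the geometry's own level. What follows is electronic energy at B3LYP-D3(BJ)/def2-SVP in the gas phase wherever nothing else is named, with each barrier counted from the reactant at its lowest located minimum. The computed step has a barrier in electronic energy above the reactant at its lowest located minimum at B3LYP-D3(BJ)/def2-SVP in the gas phase that comes to 20.8 kcal/mol. Its two ends are separated by a reaction energy of 1.8 kcal/mol in electronic energy between the separate, relaxed molecules of the two sides at B3LYP-D3(BJ)/def2-SVP in the gas phase.

Now keep the name of the method and swap the basis set. What does the step look like there? In the calculation it has a barrier in electronic energy above the reactant at its lowest located minimum at B3LYP-D3(BJ)/6-31G(d)//B3LYP-D3(BJ)/def2-SVP in the gas phase that comes to 18.0 kcal/mol. Its two ends show a reaction energy of -1.5 kcal/mol in electronic energy between the separate, relaxed molecules of the two sides at B3LYP-D3(BJ)/6-31G(d)//B3LYP-D3(BJ)/def2-SVP in the gas phase. Set against B3LYP-D3(BJ)/def2-SVP, B3LYP-D3(BJ)/6-31G(d)//B3LYP-D3(BJ)/def2-SVP lowers the barrier, counted from the reactant at its lowest located minimum, by 2.8 kcal/mol, both in electronic energy in the gas phase.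

What about a different method on that basis set? Here the computed step has a barrier in electronic energy above the reactant at its lowest located minimum at M06-2X/6-31G(d)//B3LYP-D3(BJ)/def2-SVP in the gas phase that comes to 21.4 kcal/mol. For its two ends you get a reaction energy of -4.3 kcal/mol in electronic energy between the separate, relaxed molecules of the two sides at M06-2X/6-31G(d)//B3LYP-D3(BJ)/def2-SVP in the gas phase. Set against B3LYP-D3(BJ)/def2-SVP, M06-2X/6-31G(d)//B3LYP-D3(BJ)/def2-SVP moves the barrier, counted from the reactant at its lowest located minimum, by 0.6 kcal/mol, which counts as about the same, both in electronic energy in the gas phase.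

Stay with that method and change the basis set once more. The calculation now arrives at a barrier in electronic energy above the reactant at its lowest located minimum at M06-2X/6-311+G(d,p)//B3LYP-D3(BJ)/def2-SVP in the gas phase that comes to 22.8 kcal/mol. Between the two ends stands a reaction energy of -1.8 kcal/mol in electronic energy between the separate, relaxed molecules of the two sides at M06-2X/6-311+G(d,p)//B3LYP-D3(BJ)/def2-SVP in the gas phase. Set against B3LYP-D3(BJ)/def2-SVP, M06-2X/6-311+G(d,p)//B3LYP-D3(BJ)/def2-SVP raises the barrier, counted from the reactant at its lowest located minimum, by 2.0 kcal/mol, both in electronic energy in the gas phase.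

One more single point remains. What does it say of this saddle point? You find a barrier in electronic energy above the reactant at its lowest located minimum at PBE0-D3(BJ)/def2-TZVP//B3LYP-D3(BJ)/def2-SVP in the gas phase that comes to 20.2 kcal/mol. The two ends of the step come with a reaction energy of -3.8 kcal/mol in electronic energy between the separate, relaxed molecules of the two sides at PBE0-D3(BJ)/def2-TZVP//B3LYP-D3(BJ)/def2-SVP in the gas phase. Set against B3LYP-D3(BJ)/def2-SVP, PBE0-D3(BJ)/def2-TZVP//B3LYP-D3(BJ)/def2-SVP moves the barrier, counted from the reactant at its lowest located minimum, by 0.6 kcal/mol, which counts as about the same, both in electronic energy in the gas phase.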